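`CC(C)(C(F)(F)F)[C:9]#[CH:7].C1CO[BH:6]O1>>CC(C)(C(F)(F)F)/[CH:9]=[CH:7]/[B:6]1OCCO1`

`CC(C)(C1CC1)[C:9]#[CH:7].C1CO[BH:6]O1>>CC(C)(C1CC1)/[CH:9]=[CH:7]/[B:6]1OCCO1`

Read from left to right, both reactions drawn here are of one class: each is a hydroboration of an alkyne by a free monomeric borane, boron and hydrogen adding to one side over four centres.

The trifluoromethyl member and the cyclopropyl member share their borane, a five-membered ring of one boron, two oxygen and two carbon atoms. Its boron, B6, bears the hydrogen H6. They also share the reacting end of the alkyne: C7 is the terminal carbon and keeps its own hydrogen, and C9 is bonded to a quaternary carbon with two methyl groups. In each reaction, the bond C7-B6 forms, the bond C9-H6 forms and the bond B6-H6 breaks, so H6 passes from boron to carbon. C7-C9, a triple bond in the alkyne, is a double bond in the product. The one group that is changed is the fourth substituent on the quaternary carbon: a trifluoromethyl group in the trifluoromethyl member, a cyclopropyl ring in the cyclopropyl member. This group stands on no reacting atom but on a neighbour of one: the quaternary carbon lies between it and C9. Each product is an alkene that carries the intact boron ring on C7 and the former H6 on C9, with the quaternary carbon and the boron ring on opposite sides of the double bond as drawn.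

For either member a barrier is the height above the separated molecules; every barrier below is an electronic energy in the gas phase; each structure is the one optimised at B3LYP-D3(BJ)/def2-SVP, whatever the level of its energy; no lower barrier is named where the two lie within 1.0 kcal/mol.

The barriers at M06-2X/def2-TZVP are 34.4 kcal/mol for the trifluoromethyl member and 32.6 kcal/mol for the cyclopropyl member; the gap is 1.8 kcal/mol, and the lower barrier is the cyclopropyl member's.

For the trifluoromethyl member the barrier at ωB97M-V/def2-TZVP is 33.3 kcal/mol, for the cyclopropyl member it is 31.5 kcal/mol; the cyclopropyl member's is the lower by 1.8 kcal/mol.

Going from M06-2X/def2-TZVP to ωB97M-V/def2-TZVP, the barrier of the trifluoromethyl member moves by -1.1 kcal/mol, that of the cyclopropyl member by -1.1 kcal/mol: taken as the cyclopropyl member's barrier less the trifluoromethyl member's, the gap is -1.8 kcal/mol before the change and after, the same to the tenth.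

Among 58 counted pairs that 54 reactions of the class form, by size, the median move is 0.5 kcal/mol for a barrier and 0.2 kcal/mol for a gap, and eight gaps of ten move by 0.4 kcal/mol or less; taken over the 37 pairs whose gap is called at M06-2X/def2-TZVP: the same order at ωB97M-V/def2-TZVP in 33, the other order in none, too close to call in 4; this pair is one of those counted.

When a further pair of the class is taken up, the gap at M06-2X/def2-TZVP carries over to ωB97M-V/def2-TZVP as it is, within 0.4 kcal/mol in eight cases of ten; the barriers themselves move at least twice as far: 0.5 kcal/mol in the median against 0.2 kcal/mol; how true either level is lies outside these numbers.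

Worked on this pair: a move of 0.0 kcal/mol, within the allowance of 0.4 kcal/mol; the cyclopropyl member has the lower barrier at M06-2X/def2-TZVP and at ωB97M-V/def2-TZVP alike: the order holds.

How often such an estimate holds was counted on some computed cases of the class; for further cases it may hold less often.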